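Question: what does "the barrier" of the ring-forming step between `C/[N+:8]([CH2-:5])=[CH:7]\C#N` and `C[C:9]#[C:6]C(F)(F)F` mean, and which values can be quoted for one and the same saddle point?

Answer. Two new bonds have to be made: C7-C9 forms and C5-C6 forms. C5 is the methylene end that carries the formal negative charge, and N8 beside it carries the formal positive charge. C7 bears the cyano group. In the alkyne, C6 bears the trifluoromethyl group and C9 a methyl group. C5 and C7 are both joined to N8, and C6 is joined to C9, so a five-membered ring closes. The triple bond C9-C6 drops to a double bond, and the double bond N8-C7 drops to a single bond. The product is `C[N:8]1[CH2:5][C:6](C(F)(F)F)=[C:9](C)[C@H:7]1C#N`. How high is the climb to the saddle point, and how does the value depend on what is counted?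

A convention comes before any value: energies are given in electronic energy at ωB97M-V/def2-TZVP//B3LYP-D3(BJ)/def2-SVP in the gas phase, unless something else is named, and a barrier is counted from the complex of the two partners. With that convention the calculation gives a barrier of 5.7 kcal/mol in electronic energy above the complex of the two partners at ωB97M-V/def2-TZVP//B3LYP-D3(BJ)/def2-SVP in the gas phase.

Now the kind of energy. Zero-point energy is the vibrational energy that a molecule keeps even in its lowest vibrational state. With it included, the computed value is a barrier of 6.2 kcal/mol in electronic energy with zero-point energy above the complex of the two partners at ωB97M-V/def2-TZVP//B3LYP-D3(BJ)/def2-SVP in the gas phase. The next kind is the enthalpy, where the same saddle point has a barrier of 5.2 kcal/mol in enthalpy above the complex of the two partners at ωB97M-V/def2-TZVP//B3LYP-D3(BJ)/def2-SVP in the gas phase. Then comes the harmonic free energy, with a barrier of 8.1 kcal/mol in free energy (harmonic, 1 atm) above the complex of the two partners at ωB97M-V/def2-TZVP//B3LYP-D3(BJ)/def2-SVP in the gas phase. With the low modes treated differently, the result is a barrier of 7.3 kcal/mol in free energy (low modes after Grimme, 1 atm) above the complex of the two partners at ωB97M-V/def2-TZVP//B3LYP-D3(BJ)/def2-SVP in the gas phase. For the other standard state, the calculation finds a barrier of 7.3 kcal/mol in free energy (low modes after Grimme, 1 M) above the complex of the two partners at ωB97M-V/def2-TZVP//B3LYP-D3(BJ)/def2-SVP in the gas phase.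

Now the level of theory, on unchanged geometries. Side by side, the barrier in electronic energy above the complex of the two partners in the gas phase, always with the saddle point and the minima on both sides as optimised at B3LYP-D3(BJ)/def2-SVP, comes to 5.7 kcal/mol at B3LYP-D3(BJ)/def2-SVP, 5.7 kcal/mol at M06-2X/def2-TZVP, 6.2 kcal/mol at ωB97X-D/6-311+G(d,p), 7.1 kcal/mol at ωB97X-D/def2-TZVP and 5.7 kcal/mol at ωB97M-V/def2-TZVP. The shifts are counted against the level of the geometry itself. Set against B3LYP-D3(BJ)/def2-SVP, M06-2X/def2-TZVP//B3LYP-D3(BJ)/def2-SVP moves the barrier, counted from the complex of the two partners, by 0.0 kcal/mol, which counts as about the same, both in electronic energy in the gas phase. Set against B3LYP-D3(BJ)/def2-SVP, ωB97X-D/6-311+G(d,p)//B3LYP-D3(BJ)/def2-SVP moves the barrier, counted from the complex of the two partners, by 0.5 kcal/mol, which counts as about the same, both in electronic energy in the gas phase. Set against B3LYP-D3(BJ)/def2-SVP, ωB97X-D/def2-TZVP//B3LYP-D3(BJ)/def2-SVP raises the barrier, counted from the complex of the two partners, by 1.4 kcal/mol, both in electronic energy in the gas phase.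

The medium is the remaining item, with two solvents and two continuum models each. For acetonitrile, going from the gas phase to a conductor-like polarizable continuum model of acetonitrile at B3LYP-D3(BJ)/def2-SVP, in electronic energy, moves the barrier, counted from the complex of the two partners, by 0.4 kcal/mol, which counts as about the same. With the second model, going from the gas phase to the SMD (solvation model based on density) continuum model of acetonitrile at B3LYP-D3(BJ)/def2-SVP, in electronic energy, moves the barrier, counted from the complex of the two partners, by 0.1 kcal/mol, which counts as about the same. For toluene, going from the gas phase to a conductor-like polarizable continuum model of toluene at B3LYP-D3(BJ)/def2-SVP, in electronic energy, moves the barrier, counted from the complex of the two partners, by 0.3 kcal/mol, which counts as about the same. Likewise, going from the gas phase to the SMD (solvation model based on density) continuum model of toluene at B3LYP-D3(BJ)/def2-SVP, in electronic energy, moves the barrier, counted from the complex of the two partners, by 0.3 kcal/mol, which counts as about the same.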